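Which groups sit on the reacting atoms? On the alkyne `[CH:4]#[C:1]C1OCCO1`, C1 bears the five-membered acetal ring and C4 bears one hydrogen. On the diazo partner `[CH2:7]=[N+:3]=[N-:5]`, C7 bears two hydrogens; in the ethyl member, `CCC=[N+]=[N-]`, an ethyl group takes the place of one of them. The reaction of the hydrogen member as drawn is `[CH2:7]=[N+:3]=[N-:5].C1COC([C:1]#[CH:4])O1>>C1COC([C:1]2=[CH:4][CH2:7][N:3]=[N:5]2)O1`. C7-C4 forms, N5-C1 forms, and a ring of five atoms closes. The group that changes sits on C7, an atom of the new bond C7-C4.

What should an ethyl group in that position do to the barrier? The forecaster reasoned that the acetal on C1 would leave the alkyne only mildly activated. It reasoned that donation from the filled orbital of the diazo partner into the empty orbital of the alkyne would govern the reaction. The forecaster expected the ethyl group to push electron density onto C7 and to raise the energy of that filled orbital. That should strengthen the stabilizing interaction in the transition state. Against this, the ethyl group would have to lean past the hydrogen on C4, but the forecaster judged that cost to be small. The forecaster concluded that the ethyl member would have the lower barrier, and it guessed a size for the gap.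

First the convention: unless something else is named, barriers are counted from the complex of the two partners and given in electronic energy, in the gas phase, at ωB97M-V/def2-TZVP//B3LYP-D3(BJ)/def2-SVP. On the direction: the blind forecast that the ethyl member would have the lower barrier holds: the barrier in electronic energy above the complex of the two partners at ωB97M-V/def2-TZVP//B3LYP-D3(BJ)/def2-SVP in the gas phase for the hydrogen member, 18.1 kcal/mol, is higher than that for the ethyl member, 16.3 kcal/mol. The blind forecast of 1.5 kcal/mol for the gap by which the ethyl member would lie below the other, both barriers taken in electronic energy above the complex of the two partners at ωB97M-V/def2-TZVP//B3LYP-D3(BJ)/def2-SVP in the gas phase, came out 0.3 kcal/mol too small, which counts as a hit. Stated as one difference between the members, the barrier in electronic energy above the complex of the two partners at ωB97M-V/def2-TZVP//B3LYP-D3(BJ)/def2-SVP in the gas phase of the ethyl member lies 1.8 kcal/mol below that of the hydrogen member.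

A barrier alone leaves open what the reacting atoms are doing at the saddle point. How long are C7-C4, the bond on the changed atom, and N5-C1 beside it, and how far has each come? Progress needs a scale: bond orders are Wiberg bond orders in the IAO basis, at B3LYP-D3(BJ)/def2-SVP. The two members are about the same in the C7-C4 distance, the N5-C1 distance, the mean share of their change in bond order that the two forming bonds have made and the synchronicity, all at the transition state. And where on the path does the saddle point sit? The transition state is early in both members.

Where does the step end? The hydrogen member comes to a reaction energy for the hydrogen member of -56.4 kcal/mol in electronic energy between the minima at the two ends of the path at ωB97M-V/def2-TZVP//B3LYP-D3(BJ)/def2-SVP in the gas phase. The ethyl member comes to a reaction energy for the ethyl member of -57.4 kcal/mol in electronic energy between the minima at the two ends of the path at ωB97M-V/def2-TZVP//B3LYP-D3(BJ)/def2-SVP in the gas phase.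

One check remains: how far does the gap between the barriers hang on the level of theory? The hydrogen member has a barrier of 16.8 kcal/mol in electronic energy above the complex of the two partners at B3LYP-D3(BJ)/def2-SVP in the gas phase for the hydrogen member. The ethyl member has a barrier of 15.2 kcal/mol in electronic energy above the complex of the two partners at B3LYP-D3(BJ)/def2-SVP in the gas phase for the ethyl member.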